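As drawn, the diazo compound `CC[CH:9]=[N+:6]=[N-:4]` carries an ethyl group on C9, which is joined through N6 to the terminal nitrogen N4. In the enal `C/[CH:1]=[CH:3]/C=O` a methyl group sits on C1 and the aldehyde group on C3. The product `CC[C@@H:9]1[N:6]=[N:4][C@H:3](C=O)[C@H:1]1C` is a five-membered ring. C9-C1 forms and N4-C3 forms, and C1-C3 and C9-N6 drop to single bonds. At the saddle point the reacting atoms form a ring of five atoms, with the aldehyde carbonyl group s-cis to the reacting C1-C3 double bond.

From the structures alone, the forecaster reasoned that C9 is the nucleophilic end of the diazo unit and that its ethyl group adds to this character. The forecaster thought that the aldehyde group draws electron density out of the alkene and that C1 becomes the electrophilic end. Such a pairing should bring the frontier orbitals close in energy, and the climb was expected to stay low for that reason. The forecaster argued that the methyl and ethyl groups would get in each other's way and that this would add something to the climb. For the reaction energy, the forecaster reasoned that two pi bonds are exchanged for stronger sigma bonds, so the step should release much energy. Against this it expected a cost from the lost conjugation between the carbonyl group and the alkene, and from eclipsing of the three substituents in the ring.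

A convention is needed at this point: energies are given in electronic energy at ωB97M-V/def2-TZVP//B3LYP-D3(BJ)/def2-SVP in the gas phase, unless something else is named, and a barrier is counted from the separated molecules. For this saddle point the calculation finds a barrier of 7.6 kcal/mol in electronic energy above the separated molecules at ωB97M-V/def2-TZVP//B3LYP-D3(BJ)/def2-SVP in the gas phase. The blind forecast of 12.5 kcal/mol for the barrier in electronic energy above the separated molecules at ωB97M-V/def2-TZVP//B3LYP-D3(BJ)/def2-SVP in the gas phase came out 4.9 kcal/mol too high. The two sides of the equation are separated by a reaction energy of -36.5 kcal/mol in electronic energy between the separate, relaxed molecules of the two sides at ωB97M-V/def2-TZVP//B3LYP-D3(BJ)/def2-SVP in the gas phase. On this second quantity, the blind forecast of -40.0 kcal/mol for the reaction energy in electronic energy between the separate, relaxed molecules of the two sides at ωB97M-V/def2-TZVP//B3LYP-D3(BJ)/def2-SVP in the gas phase came out 3.5 kcal/mol too low.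

The same saddle point can be quoted with other values once the level of theory is changed: on the geometries optimised at B3LYP-D3(BJ)/def2-SVP, the saddle point's and those of the minima on both sides, the barrier in electronic energy above the separated molecules in the gas phase comes to 3.4 kcal/mol at B3LYP-D3(BJ)/def2-SVP, 10.9 kcal/mol at B3LYP/6-31G(d), 6.3 kcal/mol at M06-2X/6-311+G(d,p), 9.4 kcal/mol at ωB97X-D/def2-TZVP and 7.6 kcal/mol at ωB97M-V/def2-TZVP. Each of three levels can also be set against the geometry's own level. In electronic energy in the gas phase, the change from B3LYP-D3(BJ)/def2-SVP to B3LYP/6-31G(d)//B3LYP-D3(BJ)/def2-SVP raises the barrier, counted from the separated molecules, by 7.6 kcal/mol. In electronic energy in the gas phase, the change from B3LYP-D3(BJ)/def2-SVP to M06-2X/6-311+G(d,p)//B3LYP-D3(BJ)/def2-SVP raises the barrier, counted from the separated molecules, by 2.9 kcal/mol. Finally, in electronic energy in the gas phase, the change from B3LYP-D3(BJ)/def2-SVP to ωB97X-D/def2-TZVP//B3LYP-D3(BJ)/def2-SVP raises the barrier, counted from the separated molecules, by 6.1 kcal/mol.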